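`CCC[C:7]#[N+:3][S-:5].c1cncc([C:2]#[CH:9])c1`

Each of the four members brings a propyl group on C7 of the nitrile sulfide `CCC[C:7]#[N+:3][S-:5]` and a hydrogen on C9 of a terminal alkyne, and the one place where they differ is the group on C2. The dipole is drawn with a positive charge on N3 and a negative charge on S5, and N3 stands between C7 and S5. Two bonds form, C7-C9 and S5-C2, as the reaction of the 3-pyridyl member shows: `CCC[C:7]#[N+:3][S-:5].c1cncc([C:2]#[CH:9])c1>>CCC[c:7]1[n:3][s:5][c:2](-c2cccnc2)[cH:9]1`. Each product, such as `CCCc1cc(-c2cccnc2)sn1`, carries a five-membered ring made of one sulfur, one nitrogen and three carbons.

The alkynes are `[CH:9]#[C:2]c1cccnc1`, `[CH:9]#[C:2]c1ccoc1` and `[CH:9]#[C:2]c1cccs1` for the three ring members, and `[CH:9]#[C:2]C(F)F` for the difluoromethyl member. The ring members join C2 through a ring carbon. The 3-pyridyl group is a six-membered ring, and its nitrogen lies one carbon away from the carbon bonded to C2. The 3-furyl group is a five-membered ring, and its oxygen has the same placing. The 2-thienyl group is also a five-membered ring, but its sulfur is bonded directly to the carbon that carries C2. The difluoromethyl group stands apart as drawn: C2 bears an open carbon with two fluorines and one hydrogen. The drawn structures place these groups and leave open how high each barrier stands.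

The forecaster reasoned that a nitrile sulfide would respond mainly to the empty orbital of its partner, and that a group lowering this orbital would lower the barrier. The forecaster expected that the 3-pyridyl ring would give the lowest barrier because it should both conjugate and draw electrons through its ring nitrogen. The difluoromethyl group was expected to come second because its two fluorines should pull electron density inductively. The forecaster judged that the 2-thienyl ring would conjugate well and push density back into the alkyne, and that it would come third. The forecaster argued that the 3-furyl ring would conjugate most weakly at its point of attachment, and that this member would have the highest barrier.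

To put numbers to this, energies are given in electronic energy at ωB97M-V/def2-TZVP//B3LYP-D3(BJ)/def2-SVP in the gas phase, unless something else is named, and a barrier is counted from the complex of the two partners. On the barriers themselves, the blind forecast that the barriers would rise in the order the 3-pyridyl member, the difluoromethyl member, the 2-thienyl member and the 3-furyl member does not hold: in rising order of the barrier in electronic energy above the complex of the two partners at ωB97M-V/def2-TZVP//B3LYP-D3(BJ)/def2-SVP in the gas phase: the difluoromethyl member, 15.2 kcal/mol; the 3-furyl member, 18.9 kcal/mol, and the 2-thienyl member, 19.4 kcal/mol, and the 3-pyridyl member, 19.6 kcal/mol, about the same. The series has a range of 4.4 kcal/mol between the lowest and the highest value of the barrier in electronic energy above the complex of the two partners at ωB97M-V/def2-TZVP//B3LYP-D3(BJ)/def2-SVP in the gas phase in the series. It also has a range of 3.0 kcal/mol between the lowest and the highest value of the barrier in electronic energy above the complex of the two partners at B3LYP-D3(BJ)/def2-SVP in the gas phase in the series.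

Which other quantity changes from member to member? The reaction energy is the natural one to ask about next. In rising order of the reaction energy in electronic energy between the minima at the two ends of the path at ωB97M-V/def2-TZVP//B3LYP-D3(BJ)/def2-SVP in the gas phase: the difluoromethyl member, -81.0 kcal/mol; the 3-furyl member, -77.5 kcal/mol, and the 2-thienyl member, -77.1 kcal/mol, and the 3-pyridyl member, -76.5 kcal/mol, about the same.

The remaining questions concern the saddle point, and two conventions apply to them: by bond order is meant the Wiberg bond order in the IAO basis, by charge the IAO charge, at B3LYP-D3(BJ)/def2-SVP. The transition state is early in all four members. How far apart do the atoms of the two new bonds stand at this point? Between the two carbons, in rising order of the length of C7-C9 at the transition state: the 3-pyridyl member, 2.23 Å, and the 3-furyl member, 2.24 Å, and the 2-thienyl member, 2.25 Å, about the same; the difluoromethyl member, 2.31 Å. On the sulfur side, in rising order of the length of S5-C2 at the transition state: the difluoromethyl member, 2.76 Å; the 3-furyl member, 2.90 Å, and the 2-thienyl member, 2.92 Å, and the 3-pyridyl member, 2.92 Å, about the same. C7-C9 and S5-C2 are about equally far along at the transition state of the difluoromethyl member.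

The charges on the reacting atoms can be read in the same way, one atom at a time. At the sulfur of the dipole, in rising order of the charge on S5 at the transition state: the 2-thienyl member, -0.02 e, and the 3-furyl member, -0.02 e, and the 3-pyridyl member, -0.01 e, about the same; the difluoromethyl member, 0.02 e. At the alkyne carbon that meets it, in rising order of the charge on C2 at the transition state: the difluoromethyl member, -0.06 e; the 2-thienyl member, -0.02 e, and the 3-furyl member, -0.01 e, and the 3-pyridyl member, -0.01 e, about the same. The other pair of atoms remains, and for the 3-pyridyl member the calculation has 0.12 e on C7 at the transition state of the 3-pyridyl member and -0.24 e on C9. The 3-furyl member carries 0.12 e on C7 at the transition state of the 3-furyl member and -0.26 e on C9. In the 2-thienyl member the pair is 0.12 e on C7 at the transition state of the 2-thienyl member and -0.25 e on C9. The open group on C2 comes with 0.12 e on C7 at the transition state of the difluoromethyl member and -0.22 e on C9.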